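Which bonds change when ammonia meets this molecule with its two linked oxygens, and where on the way does the transition state lie?

Let us take it patiently, from the reactant end, where the two partners stand as drawn: `FC(F)(F)C[C:2](CC(F)(F)F)=[O+:5][O-:7].[NH3:3]>>FC(F)(F)C[C:2](CC(F)(F)F)([O:5][OH:7])[NH2:3]`. The step drawn here, read from left to right, is an addition of an N-H bond across a carbonyl oxide.

Read the left side atom by atom. C2 carries two methylene groups, each capped by a trifluoromethyl group, and it is drawn with a double bond to O5. O5 is drawn with a plus sign and is joined to O7, which has a minus sign. The second partner is N3 with three hydrogens, one of them named H3.

Now read the right side. C2 holds four single bonds, to the two methylene carbons, to O5 and to N3. O7 carries the former H3, and N3 keeps two hydrogens. The signs on O5 and O7 are gone. So C2-N3 forms, O7-H3 forms and N3-H3 breaks: two bonds form and one breaks, and H3 passes from N3 to O7. C2-O5 is drawn double on the left and single on the right.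

We need two conventions for walking the path. Unless something else is named, an energy here is an electronic energy at B3LYP-D3(BJ)/def2-SVP in the gas phase and a barrier is counted from the complex of the two partners. By bond order is meant the Wiberg bond order in the IAO basis, by charge the IAO charge.

Where does the transition state lie? The transition state comes at 34% of the stretch of the path in which the bonds change.

Take the bonds from N3 to C2 and to H3, and the bond from O7 to H3: 34% into the stretch of the path in which the bonds change, the electronic energy at B3LYP-D3(BJ)/def2-SVP in the gas phase stands at 4.6 kcal/mol above the complex of the two partners; C2-N3 is 2.06 Å long (bond order 0.37), O7-H3 is 1.85 Å long (0.11), N3-H3 is 1.05 Å long (0.81).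

How high is the barrier? The calculation gives a barrier that comes to 4.6 kcal/mol in electronic energy above the complex of the two partners at B3LYP-D3(BJ)/def2-SVP in the gas phase. Beside it stands a barrier that comes to 4.7 kcal/mol in electronic energy above the complex of the two partners at ωB97M-V/def2-TZVP//B3LYP-D3(BJ)/def2-SVP in the gas phase.

How far have the bonds come at the transition state? Judged by how far the bond changes have come at the transition state, 18% on average (under 40% early, over 60% late), the transition state is early; the per cent of the stretch says where it lies on the way, which is another measure.

Which of the two new bonds has come further there? At the transition state, O7-H3 is less advanced than C2-N3.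

And how does N3-H3 stand at that point? At the transition state, N3-H3 is less advanced than C2-N3, and at the transition state, N3-H3 and O7-H3 are about equally far along.

Do the bonds change together or one after the other? Along the path O7-H3 lags behind C2-N3, and along the path C2-N3 changes before N3-H3. Along the path O7-H3 and N3-H3 change together. Along the path the bonds change in one stage.

Where does each bond reach the middle of its change? C2-N3 reaches half of its change at 48% of the stretch of the path in which the bonds change, O7-H3 reaches half of its change at 70% of that stretch, and N3-H3 reaches half of its change at 71% of that stretch.

Look once more at H3, at its bonds to N3 and O7, and at C2-N3: 96% into the stretch of the path in which the bonds change, the electronic energy at B3LYP-D3(BJ)/def2-SVP in the gas phase stands at 30.1 kcal/mol below the complex of the two partners; C2-N3 is 1.49 Å long (bond order 0.99), O7-H3 is 0.99 Å long (0.74), N3-H3 is 1.75 Å long (0.13).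

At 96% of that stretch the path is not yet at its end: the energy there lies 4.1 kcal/mol above the minimum at the product end of the path. For the whole step the calculation finds a reaction energy of -34.2 kcal/mol in electronic energy between the minima at the two ends of the path at B3LYP-D3(BJ)/def2-SVP in the gas phase.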